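Start with what you can read straight off the two drawings, and take your time over it. In the azide `COC(=O)C[N:9]=[N+:6]=[N-:7]` you have a chain of three nitrogens: N9, N6 and N7. N9 is the one carrying a methylene group, and that methylene group sits next to a methyl ester group. N6 in the middle carries the formal plus charge, and N7 at the free end of the chain carries the formal minus charge. In `Fc1cc(F)cc([C:5]#[N:1])c1` you have C5 and N1 joined as a cyano group, and C5 sits directly on a benzene ring. That ring bears two fluorine atoms, each in a meta position to the cyano group. N1 stands at the open end of the cyano group, bonded to C5 alone.

Now set the two sides of the step next to each other: `COC(=O)C[N:9]=[N+:6]=[N-:7].Fc1cc(F)cc([C:5]#[N:1])c1>>COC(=O)C[n:9]1[n:6][n:7][n:1][c:5]1-c1cc(F)cc(F)c1`. What sort of step is this? The step drawn here, read from left to right, is a 1,3-dipolar cycloaddition of an organic azide to a cyano group.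

Trace the atoms on the right-hand side. N9-C5 forms and N7-N1 forms, and these are the two new bonds. Go round the new ring and you meet N9, N6, N7, N1 and C5, and so back to N9: four nitrogens and one carbon in all. N9 still holds its methylene group, and C5 still holds the fluorinated benzene ring. The ester group and both fluorine atoms stay as drawn.

Now we walk along the path, and you need two conventions for that. Unless the sentence names something else, read every energy as electronic energy at B3LYP-D3(BJ)/def2-SVP in the gas phase and every barrier as measured from the complex of the two partners. Bond orders are Wiberg bond orders in the IAO basis and charges are IAO charges.

Take the pair N9 and C5 and the pair N7 and N1, and keep your eye on both. The point at 26% of the stretch of the path in which the bonds change has an electronic energy at B3LYP-D3(BJ)/def2-SVP in the gas phase of 25.1 kcal/mol above the complex of the two partners, with 2.08 Å for N9-C5 (bond order 0.24), 2.23 Å for N7-N1 (0.20).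

Where does the transition state lie? The transition state lies at 39% of the stretch of the path in which the bonds change.

How high is it, then? The climb comes out as a 27.9 kcal/mol barrier at B3LYP-D3(BJ)/def2-SVP in the gas phase, in electronic energy, above the complex of the two partners. Right beside it you have a 30.0 kcal/mol barrier at ωB97M-V/def2-TZVP//B3LYP-D3(BJ)/def2-SVP in the gas phase, in electronic energy, above the complex of the two partners.

How far have the two forming bonds come there? At the transition state the two forming bonds stand, on average, at 30% of their change in bond order; under 40% counts as early and over 60% as late, so it is early; the per cent of the stretch measures something else, the place on the way. Along the path the bonds change in one stage.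

Stay with N9-C5 and N7-N1 for the next stop on the path. The point at 96% of the stretch of the path in which the bonds change has an electronic energy at B3LYP-D3(BJ)/def2-SVP in the gas phase of 13.8 kcal/mol below the complex of the two partners, with 1.39 Å for N9-C5 (bond order 1.17), 1.46 Å for N7-N1 (1.17). At 96% of that stretch the path is not yet at its end: the energy there lies 10.5 kcal/mol above the minimum at the product end of the path. For the whole step, the calculation finds a -24.3 kcal/mol reaction energy at B3LYP-D3(BJ)/def2-SVP in the gas phase, in electronic energy, between the minima at the two ends of the path.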